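Reading this as a synthetic chemist, I start with the groups on and next to the reacting atoms. In `O=[C:9]=[CH:8]Cl`, C8 carries one chlorine and one hydrogen and is double-bonded to C9, the central ketene carbon, which also holds a carbonyl oxygen outside the labelled set. In `CC(C(C)C)=[C:4]=[O:5]`, C4 is the central ketene carbon, double-bonded on one side to O5 and on the other to an unlabelled carbon bearing a methyl group and an isopropyl group. Those two alkyl groups sit one carbon out from C4, on a carbon that is not among the reacting atoms. The whole step is drawn as `O=[C:9]=[CH:8]Cl.CC(C(C)C)=[C:4]=[O:5]>>C/C(C(C)C)=[C:4]1/[C@H:8](Cl)[C:9](=O)[O:5]1`. The step drawn here, read from left to right, is a [2+2] cycloaddition of two ketenes to a 4-alkylidene beta-lactone (the diketene type).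

Each molecule brings a pair of reacting atoms joined by a double bond: C8 and C9 in the chlorinated ketene, C4 and O5 in its partner. Two bonds form between the molecules. One is C8-C4, joining carbon to carbon, and the other is C9-O5, joining carbon to oxygen. The C8-C9 bond drops to a single bond. The C4-O5 bond drops to a single bond. The new ring in the product is four-membered and runs from C4 to C8 to C9 to O5 and back to C4. C8 now bears its chlorine and hydrogen and is drawn as a stereocentre. C9 is now the ring carbonyl carbon, and O5 is the ring oxygen between C9 and C4. C4 bears, outside the ring, a double bond to the carbon with the methyl and isopropyl groups, drawn with a defined geometry.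

The geometries come from B3LYP-D3(BJ)/def2-SVP; the barriers, electronic energies in the gas phase, count from the separated molecules. This step's barrier reads 21.8 kcal/mol at M06-2X/def2-TZVP and 19.9 kcal/mol at ωB97M-V/def2-TZVP, a move by -1.9 kcal/mol. Over 266 steps of the class, computed alike, that change has a median of -0.9 kcal/mol; its middle eight tenths run from -1.8 kcal/mol to -0.3 kcal/mol: this step lies under the lower end of that span. What to allow for on a next step of this class computed alike: 0.9 kcal/mol around the barrier at M06-2X/def2-TZVP with the class's median added, as in eight of ten or more of these steps. This step's own sum, 20.9 kcal/mol, misses its barrier at ωB97M-V/def2-TZVP by 1.0 kcal/mol: more than the allowance.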